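`F/[CH:3]=[CH:5]/CCC/[CH:2]=[C:1](\Cl)[CH:9]=[CH2:7]`

Start with what hangs on the reacting carbons. Fluorine sits on C3, at one end of the double bond between C3 and C5. Chlorine sits on C1, in the middle of the diene that runs C7, C9, C1, C2. C7 is a bare methylene end, and a chain of three methylene groups ties C2 to C5. The step as drawn is `F/[CH:3]=[CH:5]/CCC/[CH:2]=[C:1](\Cl)[CH:9]=[CH2:7]>>F[C@@H:3]1[CH2:7][CH:9]=[C:1](Cl)[C@H:2]2CCC[C@H:5]21`. The step drawn here, read from left to right, is an intramolecular Diels-Alder reaction.

Two bonds form, C7-C3 and C2-C5. C7-C9 drops to a single bond, C1-C2 drops to a single bond and C3-C5 drops to a single bond, while C9-C1 rises to a double bond. The finished molecule holds a six-membered ring fused to a five-membered ring.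

The forecaster reasoned that no bond would break outright, so the path should run as one concerted event through one transition state. The forecaster expected that transition state to sit roughly midway between reactant and product. The forecaster argued that the chain would hold C2 and C5 near each other, so C2-C5 should be the more developed of the two bonds and should change ahead of C7-C3. It judged that the tether, an unactivated diene and a weakly polarized double bond should fix the height of the barrier.

Now the path. Unless something else is named, barriers are counted from the minimum at the reactant end of the path and given in electronic energy, in the gas phase, at B3LYP-D3(BJ)/def2-SVP. The charges are IAO charges and the bond orders are of Wiberg's kind, in the IAO basis. The atoms to watch are C7 and C3, along with C2 and C5: at 25% of the stretch of the path in which the bonds change, the electronic energy at B3LYP-D3(BJ)/def2-SVP in the gas phase is 17.4 kcal/mol above the minimum at the reactant end of the path, with C7-C3 at 2.47 Å (bond order 0.13), C2-C5 at 2.43 Å (0.13).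

Where does the transition state lie? The transition state is reached at 45% of the stretch of the path in which the bonds change. The blind forecast that the transition state would be central does not hold: at the transition state the two forming bonds stand, on average, at 35% of their change in bond order; under 40% counts as early and over 60% as late, so it is early; the per cent of the stretch measures something else, the place on the way.

Do the two new bonds change together or one after the other? The blind forecast that C2-C5 would change before C7-C3 along the path does not hold: along the path C7-C3 and C2-C5 change together. And how do they stand against each other at the transition state? C7-C3 and C2-C5 are about equally far along at the transition state. How many stages does the path have? The blind forecast that the path would run in one stage holds: the path has a single stage.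

How high is the climb? The calculation gives a 27.4 kcal/mol barrier in electronic energy above the minimum at the reactant end of the path at ωB97M-V/def2-TZVP//B3LYP-D3(BJ)/def2-SVP in the gas phase. Beside it stands a 22.1 kcal/mol barrier in electronic energy above the minimum at the reactant end of the path at B3LYP-D3(BJ)/def2-SVP in the gas phase. The blind forecast of 25.0 kcal/mol for the barrier in electronic energy above the minimum at the reactant end of the path at B3LYP-D3(BJ)/def2-SVP in the gas phase came out 2.9 kcal/mol too high.

Then C7-C3 and C2-C5 once more: at 100% of the stretch of the path in which the bonds change, the electronic energy at B3LYP-D3(BJ)/def2-SVP in the gas phase is 22.9 kcal/mol below the minimum at the reactant end of the path, with C7-C3 at 1.65 Å (bond order 0.94), C2-C5 at 1.70 Å (0.91). The point at 100% of that stretch is not the path's end: its energy stands 12.2 kcal/mol above the minimum at the product end of the path. The calculation arrives at a reaction energy that comes to -35.1 kcal/mol in electronic energy between the minima at the two ends of the path at B3LYP-D3(BJ)/def2-SVP in the gas phase.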